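What the forecaster could see was the reaction as drawn, `C1CC1n1cc(C(=O)O)c(c2c1c(c(N1CCC(=C(C[N:1](CC)CCC[CH2:3][Br:4])Cl)CC1)c(F)c2)OC)=O>>C(C)[N+:1]1(CC(Cl)=C2CCN(CC2)c2c(OC)c3c(c(c(C(O)=O)cn3C3CC3)=O)cc2F)[CH2:3]CCC1.[Br-:4]`, with the bonds that change; it could see no number from the calculation. On the left, N1 is a neutral tertiary amine. It carries an ethyl group, a methylene group next to the chlorinated alkene, and a four-carbon chain that ends at C3 with Br4 attached. On the right, N1 bears a positive charge in a five-membered ring, and Br4 stands alone as bromide. N1-C3 forms and C3-Br4 breaks. This is a cyclisation in which an amine expels bromide from its own chain.

The forecaster reasoned that a neutral molecule would become a cation and an anion here, and that nothing in the gas phase would ease the developing charges. The forecaster judged such a step intrinsically costly. It reasoned that bromide would leave well, that primary C3 would be easy to reach, and that a five-membered closure would cost little. All of these should lower the barrier. The forecaster assumed that the electronic barrier would carry no penalty for bringing two separate partners together. The forecaster thought that the methylene group next to the chlorinated alkene would draw some electron density from N1, which should raise the barrier. The distant ring system should offer only minor help. The forecaster weighed these factors to reach one figure for the barrier.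

The forecaster reasoned that separating the charges would demand substantial cleavage, so C3-Br4 should be stretched at the transition state. It reasoned that the transition state should lie late, so the forming N1-C3 should be fairly short.

Behind the coordinates and energies stands OrbMol v2 (a neural network potential). Barriers count from the path's first minimum, as gas-phase electronic energy.

The step comes with a 25.6 kcal/mol barrier. The blind forecast of 24.0 kcal/mol for the barrier came out 1.6 kcal/mol too low. Alongside it stands a reaction energy that comes to -3.4 kcal/mol between the minima at either end, the products lying together as an ion pair. The path was traced from a single starting conformer.

Now the bonds themselves. GFN2-xTB gave the Wiberg bond orders. The breaking bond comes up in the reactant, with a C3-Br4 separation of 1.95 Å at the path's start. Next comes a bond order of 0.51 for C3-Br4 at the saddle, with C3-Br4 at 2.53 Å at the transition state. The guess of 2.60 Å for C3-Br4 was 0.07 Å too long.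

The new bond is the other half of the question. The product has N1-C3 of length 1.54 Å at the path's end. Beside that stands a bond order of 0.37 for N1-C3 at the transition state, with N1-C3 at 1.99 Å in the transition structure. The guess of 2.05 Å for N1-C3 turned out 0.06 Å too long. The potential was trained to match ωB97M-V with def2-TZVPD.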